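Look at what sits around the ring in `CN(C)C(=O)[C:7]1=[C:9](C#N)[C:6](=[O:4])[C:1](=[O:3])[O:2]1>>CN(C)C(=O)[C:7]([C:9](C#N)=[C:6]=[O:4])=[O:2].[C-:1]#[O+:3]`: you find a dimethylamide group on C7 and a cyano group on C9. The step drawn here, read from left to right, is a loss of carbon monoxide from a furan-2,3-dione to an alpha-oxoketene. What is the reactant made of? It is a five-membered ring of O2, C1, C6, C9 and C7, with a double bond between C7 and C9. C1 and C6, bonded to each other, carry the carbonyl oxygens O3 and O4. Which bonds break? You count two: O2-C1 and C1-C6. Carbon monoxide, `[C-:1]#[O+:3]`, is made up of C1 and O3. C1-O3 is drawn double in the reactant and triple in this product, with a formal negative charge on C1 and a formal positive charge on O3. And what does the other product, `CN(C)C(=O)[C:7](=[O:2])[C:9](=[C:6]=[O:4])C#N`, look like? O2-C7 rises to a double bond, and C7 is now a ketone carbon bonded to the carbon of the dimethylamide group. C9-C7 drops to a single bond. C6-C9 rises to a double bond, and C6 is now the central carbon of the ketene, bonded to C9 and O4. The zero of every barrier is the reactant at its lowest located minimum; every barrier here is an electronic energy at B3LYP-D3(BJ)/def2-SVP; the structures are the gas-phase ones throughout, and a solvent model is laid on them in single-point calculations. For this step a barrier of 25.9 kcal/mol in the gas phase stands beside one of 27.0 kcal/mol in a conductor-like polarizable continuum model of toluene: a change of +1.1 kcal/mol. In the class as counted, 368 steps, eight of ten shifts lie from +0.9 kcal/mol to +2.0 kcal/mol, around a median of +1.7 kcal/mol; this step belongs to those counted and lies within that span. Where a further step of this class comes in, add 1.7 kcal/mol to the value in the gas phase, and the result estimates that step's barrier in the conductor-like model of toluene; the margin that goes with the estimate is 0.8 kcal/mol, the span's greatest distance from the median; that margin is on the change of medium alone. With this step's own numbers the rule reads 25.9 kcal/mol plus 1.7 kcal/mol, or 27.6 kcal/mol; in the conductor-like model of toluene the calculation finds 27.0 kcal/mol; the two lie 0.6 kcal/mol apart, inside the margin; without the 1.7 kcal/mol of the rule the gap is 1.1 kcal/mol.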